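Let us put the reactant on the board and read it slowly: `C[C@@H:2]1[CH-:8][C:7](=[CH2:6])[N@@+:1]1(C)O`. We have a ring of four atoms as drawn, N1, C2, C8 and C7. N1 carries the formal positive charge, along with a methyl group and a hydroxyl group. C8 carries the formal negative charge. C2 bears a methyl group, and C7 holds a double bond out of the ring to the methylene carbon C6.

Now the product next to it: `C/[CH:2]=[CH:8]/[C:7](=[CH2:6])[N:1](C)O`. The ring is gone. Both formal charges are gone too. N1 still has its methyl group, its hydroxyl group and its link to C7, and C7 still has its double bond to C6. What has changed in the drawing? N1-C2 breaks. C8-C2 rises to a double bond. One bond breaks, then, and the carbon skeleton we are left with is an open chain from C6 through C7 and C8 to C2. The reacting atoms at the saddle point form a ring of four atoms.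

How high is the climb for opening this ring? We need a convention here, and ours is this: unless something else is named, an energy here is an electronic energy at ωB97M-V/def2-TZVP on geometries from B3LYP-D3(BJ)/def2-SVP in the gas phase, and a barrier is counted from the minimum at the reactant end of the path. For this reaction the computed path shows a barrier of 9.8 kcal/mol in electronic energy above the minimum at the reactant end of the path at ωB97M-V/def2-TZVP//B3LYP-D3(BJ)/def2-SVP in the gas phase. And where do we land on the other side? At the far end we find a reaction energy of -47.8 kcal/mol in electronic energy between the minima at the two ends of the path at ωB97M-V/def2-TZVP//B3LYP-D3(BJ)/def2-SVP in the gas phase. As for where the saddle point lies along the way, this is an early transition state.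

Now let us step back and ask what we had in hand without this calculation. Which relatives of this reaction do we know, and by what do we count them as relatives?

The members of the class share this much: N1-C2 breaks, and C8-C2 and C7-C8 and C7-C6 change their bond order, from one reactant molecule, in the RGD1 data set, computed anew at B3LYP-D3(BJ)/def2-SVP. Nothing else is shared by rule. The numbers of the class are counted over 33 of the reactions of this class from the RGD1 data set that we have computed anew, drawn by lot, each with a path of our own that joins its two ends.

Over that set we have a median barrier of the class of 10.2 kcal/mol in electronic energy above the minimum at the reactant end of the path. The spread around it is marked at one end by a 10th-percentile barrier of the class of 7.0 kcal/mol and at the other end by a 90th-percentile barrier of the class of 16.2 kcal/mol.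

What does the card say for our case when our case is taken out? Here the class card's estimate of 10.2 kcal/mol for the barrier in electronic energy above the minimum at the reactant end of the path at ωB97M-V/def2-TZVP//B3LYP-D3(BJ)/def2-SVP in the gas phase, made without this reaction, came out 0.4 kcal/mol too high. How good is such an estimate across the set? The test gives a mean absolute error of 2.7 kcal/mol for the card's own estimate of the barrier in electronic energy (the median of the other members), each member left out in turn, and for 61% of the members the left-out estimate lies within two kcal/mol of the calculated barrier.

That leaves the geometry of the breaking bond. How far is it stretched at the saddle points of the set? There we find a median N1-C2 length of 1.83 Å at the transition states of the class, with a 10th-percentile N1-C2 length of 1.73 Å. Our own optimised saddle point has N1-C2 at 1.86 Å at the transition state. Against that, the class card's estimate of 1.83 Å for N1-C2 at the transition state, made without this reaction, came out 0.03 Å too short.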